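The forecaster thought of a reluctant ring the moment the structures went up. Let us put them on the board ourselves and take our time over them: `Br[c:3]1[cH:6][cH:8]o[cH:9]1.O=C1C=C(Br)C(=O)[CH:2]=[CH:1]1>>O=C1C=C(Br)C(=O)[C@@H:2]2[C@H:9]3O[C@H:8]([CH:6]=[C:3]3Br)[C@H:1]12`. The step drawn here, read from left to right, is a Diels-Alder reaction. Partner A is `Br[c:3]1[cH:6][cH:8]o[cH:9]1`, which bears C3, C6, C8 and C9, and partner B is `O=C1[CH:1]=[CH:2]C(=O)C(Br)=C1`, which bears C1 and C2.

We read the drawing before anything else. Partner A is a five-membered ring holding one oxygen, with C8 and C9 on either side of that oxygen and a bromine on C3. Partner B is a six-membered ring with two carbonyl groups, a bromine on one of its carbon-carbon double bonds, and C1 and C2 on the other. Two new bonds form, C8-C1 and C9-C2. Then C6-C3 rises to a double bond, while C8-C6, C3-C9 and C1-C2 each drop to a single bond. The drawn product carries a new six-membered ring through C1, C2, C9, C3, C6 and C8, and the oxygen now bridges C8 and C9.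

Now we follow the forecaster, who had only this much to go on. The forecaster reasoned that bonding at C8 and C9 would cost partner A the special stabilisation of its ring. It thought the bromine on C3 would withdraw electron density and dampen the donor character further. Partner B was expected to be a very strong acceptor, activated by its two carbonyl groups and by the bromine on its other double bond. The forecaster expected a real barrier from a weak diene meeting that strong acceptor. The forecaster judged that the cost to the ring should show up in the height of that barrier.

The forecaster argued that the two forming bonds should differ. The forecaster reasoned that the bromine beside C9 would give that terminus the larger frontier-orbital coefficient. C9 should engage C2 more tightly, and C8 should trail C1. The forecaster judged that the difference should stay moderate because C1 and C2 would be nearly alike. Each forming bond would then have a partial length of its own, with C9-C2 the tighter of the two. The forecaster pictured the cost to the ring balanced against the strong acceptor, and it concluded that the transition state would sit at a central position along the path.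

Now we turn to the calculation, and here the level is PBE0-D3(BJ)/def2-TZVP//B3LYP-D3(BJ)/def2-SVP in the gas phase, energies are told in enthalpy and a barrier is measured from the separated molecules, save where something else is named. We begin with the frontier orbitals of the separate molecules, the HOMO of partner A at -6.5 eV at B3LYP-D3(BJ)/def2-SVP and the LUMO of partner B at -3.9 eV at B3LYP-D3(BJ)/def2-SVP. The gap from the HOMO of partner B to the LUMO of partner A at B3LYP-D3(BJ)/def2-SVP, 7.6 eV, is larger than the gap from the HOMO of partner A to the LUMO of partner B at B3LYP-D3(BJ)/def2-SVP, 2.6 eV.

What does it cost to bring the two molecules into the shape they have at the saddle point? The electronic distortion energy of partner A at B3LYP-D3(BJ)/def2-SVP in the gas phase, 25.4 kcal/mol, is larger than that of partner B, 14.5 kcal/mol. With the interaction between them included, the 25.4 kcal/mol of electronic energy to distort partner A, the 14.5 kcal/mol of electronic energy to distort partner B and the electronic interaction energy of -30.0 kcal/mol between them add up to the barrier of 9.9 kcal/mol in electronic energy above the separated molecules at B3LYP-D3(BJ)/def2-SVP in the gas phase. A continuum medium gives us one quick check on that figure: the barrier, counted from the separated molecules, moves by 0.2 kcal/mol on the way from the gas phase into the SMD (solvation model based on density) continuum model of acetonitrile, at B3LYP-D3(BJ)/def2-SVP, in electronic energy: the two values count as about the same.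

Next we ask how high the climb is in enthalpy, and one set of structures, the saddle point and the minima on both sides as optimised at B3LYP-D3(BJ)/def2-SVP, gives a barrier in enthalpy above the separated molecules in the gas phase of 10.5 kcal/mol at B3LYP-D3(BJ)/def2-SVP, 14.1 kcal/mol at M06-2X/def2-TZVP, 6.1 kcal/mol at PBE0-D3(BJ)/def2-SVP, 16.0 kcal/mol at ωB97X-D/def2-TZVP and 9.5 kcal/mol at PBE0-D3(BJ)/def2-TZVP. The blind forecast of 16.0 kcal/mol for the barrier in enthalpy above the separated molecules at PBE0-D3(BJ)/def2-TZVP//B3LYP-D3(BJ)/def2-SVP in the gas phase lies 6.5 kcal/mol over the calculated value.

Past the top stands the product, and the step carries a reaction energy that comes to -13.0 kcal/mol in enthalpy between the separate, relaxed molecules of the two sides at PBE0-D3(BJ)/def2-TZVP//B3LYP-D3(BJ)/def2-SVP in the gas phase.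

Back to the saddle point itself, which has a single imaginary frequency of 516i cm-1. The reacting atoms form a ring of six atoms there, and the arrangement is endo. The optimised structure has C8-C1 at 2.06 Å at the transition state. The forecast of 2.30 Å for C8-C1 is 0.24 Å longer than the calculated value. For the other forming bond we write C9-C2 at 2.09 Å. The forecast of 2.18 Å for C9-C2 is 0.09 Å longer than the calculated value and counts as a hit.

We want to see how far the bonds have come, and bond orders are Wiberg bond orders in the IAO basis and charges are IAO charges, at B3LYP-D3(BJ)/def2-SVP. The forming bonds carry a bond order of 0.46 for C8-C1 at the transition state and a bond order of 0.45 for C9-C2. Inside partner A the ring bonds show a bond order of 1.56 for C6-C3, a bond order of 1.23 for C8-C6 and a bond order of 1.22 for C3-C9. The reacting bond of partner B shows a bond order of 1.31 for C1-C2. Between the two molecules, partner A has given up 0.21 e of charge at the transition state. C8-C1 has made 50% of its change in bond order at the transition state, and C9-C2 has made 48% of its change in bond order.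

The last question on the board is the position of the saddle point along the path. The blind forecast that the transition state would be central holds: the saddle point is central.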